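Notes to self, starting from `C=C(C)[C:3](N)([C:1]#N)[C-:2]=[NH2+:8]`. C3 is a fully substituted carbon: it carries an isopropenyl group, an amino group, the cyano carbon C1 and the carbon C2. C2 is drawn with a negative formal charge and a double bond to N8, which bears the positive charge and two hydrogens. In the product `C=C(C)/[C:3](N)=[C:2](/[C:1]#N)[NH2:8]` the cyano group sits on C2. So C2-C1 forms and C3-C1 breaks, in the same step. As drawn, C2-N8 drops to a single bond and C2-C3 rises to a double bond, and the formal charges are gone. At the transition state the reacting atoms C1, C2 and C3 form a ring of three atoms.

How high is the barrier for this shift of the cyano group, and what does it come to in time?

Convention for these notes: unless something else is named, an energy here is a free energy (low modes after Grimme, 1 M) at ωB97M-V/def2-TZVP on geometries from B3LYP-D3(BJ)/def2-SVP in the gas phase, and a barrier is counted from the minimum at the reactant end of the path. For the shift the calculation finds a barrier of 26.4 kcal/mol in free energy (low modes after Grimme, 1 M) above the minimum at the reactant end of the path at ωB97M-V/def2-TZVP//B3LYP-D3(BJ)/def2-SVP in the gas phase.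

Reminder of what the next quantities are. The rate constant is what transition state theory gives for such a barrier at one temperature, for the gas phase. The half-life is the time after which half of the starting molecules are left at that rate constant.

The coldest of the three temperatures comes with an Eyring rate constant of 2.6 x 10^-7 s-1 at 298.15 K (25 °C), from the free energy (low modes after Grimme, 1 M) barrier carried to that temperature and a half-life of 31.0 d at 298.15 K (25 °C), from the free energy (low modes after Grimme, 1 M) barrier carried to that temperature. That is a time counted in weeks. Next comes an Eyring rate constant of 2.8 x 10^-4 s-1 at 353 K (80 °C), from the free energy (low modes after Grimme, 1 M) barrier carried to that temperature, which yields a half-life of 40.7 min at 353 K (80 °C), from the free energy (low modes after Grimme, 1 M) barrier carried to that temperature. That is a part of a working day. The hottest entry is an Eyring rate constant of 1.4 x 10^-2 s-1 at 393 K (120 °C), from the free energy (low modes after Grimme, 1 M) barrier carried to that temperature, with a half-life of 50.0 s at 393 K (120 °C), from the free energy (low modes after Grimme, 1 M) barrier carried to that temperature. That is a matter of seconds. The same treatment locates a temperature of 76 °C at which the half-life comes to one hour.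

Caution before I lean on any of these times. None of these times is sharper than the barrier behind it, and a barrier at this level may be off by 3 to 5 kcal/mol, which at room temperature is a factor of about 160 to 4,600 in rate.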